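Both structures can be read before any energy is considered. The ethyl member runs as `CC/[C:11]([CH:3]=[CH2:5])=[CH:1]/[CH:10]=[CH:6]\[CH3:7]>>CC[C:11](=[CH:3]/[CH3:5])/[CH:1]=[CH:10]\[CH:6]=[CH2:7]`, and the ethoxycarbonyl member starts from `[CH2:5]=[CH:3]/[C:11](=[CH:1]\[CH:10]=[CH:6]/[CH3:7])C(=O)OCC`; the two differ only in the group on C11. As drawn, H7 leaves C7 and lands on C5: H7-C7 breaks, H7-C5 forms, and the three double bonds each move one position along the chain C7, C6, C10, C1, C11, C3, C5. The varied group stands on a carbon that takes no part in either bond to H7. That carbon does lie in the moving system of double bonds: C11-C3 rises to a double bond and C1-C11 drops to a single bond. C3 is joined to C5, which places the group two bonds from the carbon that receives H7.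

The forecaster reasoned that the carbon chain would take on the character of a conjugated anion at the transition state. The forecaster judged that C11 would carry a large share of that negative character. An ethoxycarbonyl group on that carbon should stabilise the transition state more than the reactant, whereas an ethyl group should offer no such stabilisation. The forecaster expected the ethoxycarbonyl member to have the lower barrier and guessed a gap between the two.

Energies are given in electronic energy at ωB97M-V/def2-TZVP//B3LYP-D3(BJ)/def2-SVP in the gas phase, unless something else is named, and a barrier is counted from the reactant at its lowest located minimum. The blind forecast that the ethoxycarbonyl member would have the lower barrier holds: the barrier in electronic energy above the reactant at its lowest located minimum at ωB97M-V/def2-TZVP//B3LYP-D3(BJ)/def2-SVP in the gas phase for the ethyl member, 28.8 kcal/mol, is higher than that for the ethoxycarbonyl member, 25.8 kcal/mol. As for the size of the separation, the blind forecast of 2.0 kcal/mol for the gap by which the ethoxycarbonyl member would lie below the other, both barriers taken in electronic energy above the reactant at its lowest located minimum at ωB97M-V/def2-TZVP//B3LYP-D3(BJ)/def2-SVP in the gas phase, came out 1.0 kcal/mol too small, which counts as a hit. In the calculation, the barrier in electronic energy above the reactant at its lowest located minimum at ωB97M-V/def2-TZVP//B3LYP-D3(BJ)/def2-SVP in the gas phase of the ethyl member lies 3.0 kcal/mol above that of the ethoxycarbonyl member.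

The two transition states come next, with the bonds to H7 taken from the C5 end, the end joined to C3. Bond orders are Wiberg bond orders in the IAO basis, at B3LYP-D3(BJ)/def2-SVP. H7-C5 at the transition state of the ethyl member, 1.38 Å, and H7-C7, 1.37 Å, are about the same, and at the transition state of the ethyl member, H7-C7 and H7-C5 are about equally far along. H7-C5 at the transition state of the ethoxycarbonyl member, 1.37 Å, and H7-C7, 1.37 Å, are about the same, and H7-C7 and H7-C5 are about equally far along at the transition state of the ethoxycarbonyl member. Set side by side, the two members are about the same in the H7-C5 distance, the H7-C7 distance, the share of its change in bond order that H7-C5 has made and the share of its change in bond order that H7-C7 has made, all at the transition state. The transition state is central in both members.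

The step ends at `C=C/C=C\C(=C/C)CC` for the ethyl member and at `C=C/C=C\C(=C/C)C(=O)OCC` for the ethoxycarbonyl member. The reaction energy in electronic energy between the separate, relaxed molecules of the two sides at ωB97M-V/def2-TZVP//B3LYP-D3(BJ)/def2-SVP in the gas phase for the ethyl member, 0.8 kcal/mol, is higher than that for the ethoxycarbonyl member, -2.1 kcal/mol. For the barriers taken from the geometry calculation itself, the barrier in electronic energy above the reactant at its lowest located minimum at B3LYP-D3(BJ)/def2-SVP in the gas phase for the ethoxycarbonyl member, 20.7 kcal/mol, is lower than that for the ethyl member, 22.9 kcal/mol.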